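The bonds to be made and broken can be read straight off the drawn reaction, `CS[CH:3]=[C:8]=O.CS[CH:7]=[C:5]=O>>CS[C@@H:3]1[C:8](=O)[C@H:7](SC)[C:5]1=O`. The step drawn here, read from left to right, is a [2+2] cycloaddition of two ketenes to a cyclobutane-1,3-dione. Two new bonds have to be made, C3-C5 and C8-C7, each joining a carbon of one molecule to a carbon of the other. Nothing has to be broken outright. C3-C8 drops to a single bond, and C7-C5 drops to a single bond.

The two starting molecules are one compound, methylthioketene, `CSC=C=O`, drawn twice with different labels. In the molecule `CS[CH:3]=[C:8]=O`, C3 carries one hydrogen and a methylthio group, attached through sulfur, and has a double bond to C8. C8 bears no hydrogen, and its other double bond goes to oxygen. The second molecule, `CS[CH:7]=[C:5]=O`, is built in the same way: C7 carries the hydrogen and the methylthio group, and C5 is the carbon with the double bond to oxygen. Each molecule thus brings one sulfur-bearing carbon and one carbon bonded to oxygen. The pairing is head to tail: the sulfur-bearing C3 bonds to the oxygen-bearing C5, and the oxygen-bearing C8 bonds to the sulfur-bearing C7.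

The product, `CS[C@@H:3]1[C:8](=O)[C@H:7](SC)[C:5]1=O`, has a new four-membered ring made of carbon alone, running C3, C8, C7, C5 and back to C3. C3 and C7 now each hold a hydrogen, a methylthio group and two ring bonds. C8 and C5 are ring ketone carbons, each with its double bond to oxygen as drawn in the starting molecule. C8 and C5 have no bond to each other, and neither do C3 and C7.

In this class two molecules meet at the saddle point; level, geometries and harmonic frequencies: B3LYP-D3(BJ)/def2-SVP; ideal gases, 298.15 K, 1 atm each; barriers count from the separated molecules. A Gibbs free energy of activation adds to the electronic barrier the changes in zero-point energy, thermal enthalpy and, times minus the temperature, entropy. The barrier goes from 12.5 kcal/mol in electronic energy to 26.3 kcal/mol in free energy: by +13.8 kcal/mol. Two molecules become one unit at the saddle point, so free motion turns into vibration: the entropy term alone comes to +13.2 kcal/mol. 99 reactions counted for the class: a median correction of +13.8 kcal/mol, four in five between +12.9 kcal/mol and +14.7 kcal/mol; here it lies inside that range. A margin of 0.9 kcal/mol around the electronic barrier plus 13.8 kcal/mol took in at least four in five of these reactions: keep it for a further reaction. 12.5 kcal/mol plus 13.8 kcal/mol makes 26.3 kcal/mol; computed: 26.3 kcal/mol; the gap, 0.0 kcal/mol, lies inside the margin.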